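Start with what the drawing itself can vouch for. In `[CH2:11]=[CH:6]/[C:4](=[CH:5]\[CH:9]=[CH:1]/[CH3:7])c1ccccc1` the chain ends in a methyl group, C7, and one of its hydrogens, H7, is the atom that moves. C7 is joined to C1, C1 is double-bonded to C9, C9 is joined to C5, and C5 is double-bonded to C4. C4 carries two groups: a phenyl ring and a vinyl group made of C6 and C11. Two carbons can receive H7: C4 itself, or C11 at the vinyl end.

What must change on each route? The one-five hydrogen shift is `C=C/[C:4](c1ccccc1)=[CH:5]\[CH:9]=[CH:1]/[CH3:7]>>C=C[C@@H:4](c1ccccc1)/[CH:5]=[CH:9]\[CH:1]=[CH2:7]`. H7-C7 breaks, H7-C4 forms, C7-C1 and C9-C5 rise to double bonds, and C1-C9 and C5-C4 drop to single bonds. The one-seven hydrogen shift is `c1ccc(/[C:4]([CH:6]=[CH2:11])=[CH:5]/[CH:9]=[CH:1]\[CH3:7])cc1>>c1ccc([C:4](=[CH:6]/[CH3:11])/[CH:5]=[CH:9]\[CH:1]=[CH2:7])cc1`. It makes the same break at H7-C7 and the same changes along C7-C1, C1-C9, C9-C5 and C5-C4, but here H7-C11 forms, C4-C6 rises to a double bond and C6-C11 drops to a single bond. The product of the first route, `[CH2:7]=[CH:1]/[CH:9]=[CH:5]\[C@@H:4](C=C)c1ccccc1`, has C4 bonded to the former H7, the phenyl ring, the vinyl group and C5; the product of the second, `[CH2:7]=[CH:1]/[CH:9]=[CH:5]\[C:4](=[CH:6]/[CH3:11])c1ccccc1`, ends in a methyl group at C11.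

What can the structures alone say about these two landing places? The forecaster reasoned that the nature of the two carbons would decide matters. It reasoned that a hydrogen reaching C4 would have to approach a carbon already holding the phenyl and vinyl groups. The forecaster thought that the conjugation of the reactant would be lost on that route and that the transition state would feel part of the loss. A hydrogen reaching C11 should meet an open terminal methylene, and the product there should stay conjugated with the phenyl group. The forecaster expected that the twist of the longer array would cost something, but it reasoned that a flexible chain would bear that cost. The forecaster expected that the one-seven hydrogen shift would have the lower barrier, and it guessed a figure for the gap.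

What follows is electronic energy at ωB97M-V/def2-TZVP on geometries from B3LYP-D3(BJ)/def2-SVP in the gas phase wherever nothing else is named, with each barrier counted from the reactant at its lowest located minimum. On the order of the two paths, the blind forecast that the one-seven hydrogen shift to EZ-alkenes path would have the lower barrier holds: the barrier in electronic energy above the reactant at its lowest located minimum at ωB97M-V/def2-TZVP//B3LYP-D3(BJ)/def2-SVP in the gas phase on the one-seven hydrogen shift to EZ-alkenes path, 29.4 kcal/mol, is lower than that on the one-five hydrogen shift to Z-alkene path, 42.4 kcal/mol. The blind forecast of 8.0 kcal/mol for the gap by which the one-seven hydrogen shift to EZ-alkenes path would lie below the other, both barriers taken in electronic energy above the reactant at its lowest located minimum at ωB97M-V/def2-TZVP//B3LYP-D3(BJ)/def2-SVP in the gas phase, came out 5.0 kcal/mol too small.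

A sceptic still wants to look inside the two saddle points. Has the hydrogen come as far toward its new carbon on one route as on the other? Bond orders are Wiberg bond orders in the IAO basis, at B3LYP-D3(BJ)/def2-SVP. H7-C11 stands at 48% of its change in bond order at the transition state of the one-seven hydrogen shift to EZ-alkenes path, and H7-C4 stands at 48% of its change in bond order at the transition state of the one-five hydrogen shift to Z-alkene path.

Now the two routes go side by side on energy. Of the pair, the one-seven hydrogen shift to EZ-alkenes path is favoured over the one-five hydrogen shift to Z-alkene path, of the paths computed, and the barrier in electronic energy above the reactant at its lowest located minimum at ωB97M-V/def2-TZVP//B3LYP-D3(BJ)/def2-SVP in the gas phase of the one-seven hydrogen shift to EZ-alkenes path lies 13.0 kcal/mol below that of the one-five hydrogen shift to Z-alkene path.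

Where do the two transition states stand on their paths? The transition state is central in both paths. And the bonds to the moving hydrogen, taken as a whole? The two paths are about the same in the mean share of their change in bond order that the two forming and breaking bonds have made, the share of its change in bond order that H7-C7 has made and the synchronicity, all at the transition state. For the one-seven route the two bonds to H7 can be set against each other: H7-C7 and H7-C11 are about equally far along at the transition state of the one-seven hydrogen shift to EZ-alkenes path. What the drawings keep apart is the landing carbon, C4 on one route and C11 on the other, along with the changes at C4-C6 and C6-C11.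

How do the two products sit against the reactant? The reaction energy in electronic energy between the separate, relaxed molecules of the two sides at ωB97M-V/def2-TZVP//B3LYP-D3(BJ)/def2-SVP in the gas phase on the one-five hydrogen shift to Z-alkene path, 7.1 kcal/mol, is higher than that on the one-seven hydrogen shift to EZ-alkenes path, 1.0 kcal/mol. One last question concerns the energies from the geometry calculation itself. The barrier in electronic energy above the reactant at its lowest located minimum at B3LYP-D3(BJ)/def2-SVP in the gas phase on the one-seven hydrogen shift to EZ-alkenes path, 23.8 kcal/mol, is lower than that on the one-five hydrogen shift to Z-alkene path, 40.9 kcal/mol.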